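`CC(=O)N(C)[C:9]1=[C:1](C)[C:2](=[O:6])[C:10](=[O:7])[O:8]1`

The ring of the reactant has five atoms: O8, C9, C1, C2 and C10. C9 carries a nitrogen that bears a methyl group and an acetyl group, and C1 carries a methyl group. C2 and C10 are neighbouring carbonyl carbons, with O6 on C2 and O7 on C10, and C10 is also bonded to the ring oxygen O8. C9 and C1 share the ring double bond. The step as drawn is `CC(=O)N(C)[C:9]1=[C:1](C)[C:2](=[O:6])[C:10](=[O:7])[O:8]1>>CC(=O)N(C)[C:9]([C:1](C)=[C:2]=[O:6])=[O:8].[C-:10]#[O+:7]`. As drawn, from left to right, this step is a loss of carbon monoxide from a furan-2,3-dione to an alpha-oxoketene. Reading the two sides against each other, O8-C10 breaks and C10-C2 breaks, and C10 leaves with O7 as carbon monoxide. O8-C9 rises to a double bond, C2-C1 rises to a double bond, C10-O7 rises to a triple bond, and C1-C9 drops to a single bond.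

The saddle point of this step and the minima on both sides were optimised at B3LYP-D3(BJ)/def2-SVP, and every other level here is a single point on those geometries. How high is the barrier at the geometry's own level? What do the other levels give for this one saddle point, and how far does each number lie from the first? What follows is electronic energy at B3LYP-D3(BJ)/def2-SVP in the gas phase wherever nothing else is named, with each barrier counted from the minimum at the reactant end of the path. For the step as drawn, the calculation gives a barrier of 28.8 kcal/mol in electronic energy above the minimum at the reactant end of the path at B3LYP-D3(BJ)/def2-SVP in the gas phase.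

Two of the single points leave out the dispersion term. One of them comes to a barrier of 27.7 kcal/mol in electronic energy above the minimum at the reactant end of the path at B3LYP/6-31G(d)//B3LYP-D3(BJ)/def2-SVP in the gas phase. The other, on the basis set of the geometry, comes to a barrier of 29.4 kcal/mol in electronic energy above the minimum at the reactant end of the path at B3LYP/def2-SVP//B3LYP-D3(BJ)/def2-SVP in the gas phase. With the dispersion term kept and another basis set, the same saddle point has a barrier of 24.9 kcal/mol in electronic energy above the minimum at the reactant end of the path at B3LYP-D3(BJ)/def2-TZVP//B3LYP-D3(BJ)/def2-SVP in the gas phase. That basis set with another functional carries a barrier of 32.2 kcal/mol in electronic energy above the minimum at the reactant end of the path at PBE0-D3(BJ)/def2-TZVP//B3LYP-D3(BJ)/def2-SVP in the gas phase. The last single point, back on the basis set of the geometry, stands at a barrier of 33.1 kcal/mol in electronic energy above the minimum at the reactant end of the path at ωB97X-D/def2-SVP//B3LYP-D3(BJ)/def2-SVP in the gas phase.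

Now the two ends of the path. The geometry's own level assigns the step a reaction energy of 17.7 kcal/mol in electronic energy between the minima at the two ends of the path at B3LYP-D3(BJ)/def2-SVP in the gas phase. The two single points that leave out the dispersion term give a reaction energy of 16.4 kcal/mol in electronic energy between the minima at the two ends of the path at B3LYP/6-31G(d)//B3LYP-D3(BJ)/def2-SVP in the gas phase and a reaction energy of 17.1 kcal/mol in electronic energy between the minima at the two ends of the path at B3LYP/def2-SVP//B3LYP-D3(BJ)/def2-SVP in the gas phase. The single point that keeps the term on another basis set gives a reaction energy of 11.9 kcal/mol in electronic energy between the minima at the two ends of the path at B3LYP-D3(BJ)/def2-TZVP//B3LYP-D3(BJ)/def2-SVP in the gas phase. The remaining two give a reaction energy of 21.5 kcal/mol in electronic energy between the minima at the two ends of the path at PBE0-D3(BJ)/def2-TZVP//B3LYP-D3(BJ)/def2-SVP in the gas phase and a reaction energy of 18.6 kcal/mol in electronic energy between the minima at the two ends of the path at ωB97X-D/def2-SVP//B3LYP-D3(BJ)/def2-SVP in the gas phase.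

Each barrier can now be set against the geometry's own level, in the same order. Beginning with the first single point, going from B3LYP-D3(BJ)/def2-SVP to B3LYP/6-31G(d)//B3LYP-D3(BJ)/def2-SVP, in electronic energy in the gas phase, lowers the barrier, counted from the minimum at the reactant end of the path, by 1.1 kcal/mol. For the dispersion term on its own, at B3LYP-D3(BJ)/def2-SVP, in electronic energy, the D3(BJ) dispersion term moves the barrier, counted from the minimum at the reactant end of the path, by 0.6 kcal/mol, which counts as about the same. With the term in place, going from B3LYP-D3(BJ)/def2-SVP to B3LYP-D3(BJ)/def2-TZVP//B3LYP-D3(BJ)/def2-SVP, in electronic energy in the gas phase, lowers the barrier, counted from the minimum at the reactant end of the path, by 3.8 kcal/mol. For the next single point, going from B3LYP-D3(BJ)/def2-SVP to PBE0-D3(BJ)/def2-TZVP//B3LYP-D3(BJ)/def2-SVP, in electronic energy in the gas phase, raises the barrier, counted from the minimum at the reactant end of the path, by 3.5 kcal/mol. Finally, going from B3LYP-D3(BJ)/def2-SVP to ωB97X-D/def2-SVP//B3LYP-D3(BJ)/def2-SVP, in electronic energy in the gas phase, raises the barrier, counted from the minimum at the reactant end of the path, by 4.3 kcal/mol.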